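The bonds to be made in `C[N-:6][N+:1]#[C:4]C(F)(F)F.C[C:2]#[C:3]Br>>C[n:6]1[n:1][c:4](C(F)(F)F)[c:3](Br)[c:2]1C` are two, C4-C3 and N6-C2, and none has to be broken outright. The step drawn here, read from left to right, is a 1,3-dipolar cycloaddition of a nitrile imine to an alkyne. The nitrile imine `C[N-:6][N+:1]#[C:4]C(F)(F)F` is an open chain that runs from a methyl group through N6 and N1 to C4, and C4 carries a trifluoromethyl group. As drawn, N6 holds the formal negative charge and N1 the formal positive charge. N6 and N1 are joined by a single bond, N1 and C4 by a triple bond. The alkyne `C[C:2]#[C:3]Br` has its triple bond between C2 and C3. C2 bears a methyl group and C3 bears a bromine atom. Neither reactant holds a ring. The chain offers its two ends, N6 and C4, and the alkyne offers C2 and C3. The drawn pairing puts N6 on C2 and C4 on C3: C4-C3 links the carbon with the trifluoromethyl group to the carbon with the bromine, and N6-C2 links the nitrogen with the methyl group to the alkyne carbon with the methyl group. At the transition state the reacting atoms N6, N1, C4, C3 and C2 form a ring of five atoms. C4-N1 and C3-C2, triple bonds in the reactants, drop to ring bonds of the product. N1-N6 joins the same two atoms on both sides of the arrow. The carbon-bromine bond and the bonds to the methyl and trifluoromethyl groups stay as drawn. The product `C[c:2]1[c:3](Br)[c:4](C(F)(F)F)[n:1][n:6]1C` is a five-membered ring of two nitrogens and three carbons, with no formal charge left on any atom. In it N1 bears nothing beyond its two ring bonds, N6 and C2 each bear a methyl group, C3 bears the bromine and C4 the trifluoromethyl group. B3LYP-D3(BJ)/def2-SVP, gas phase, for energies, geometries and harmonic frequencies alike; in this class two molecules meet at the saddle point, and both barriers count from the separated molecules. Added here is the change in zero-point energy, the energy that a molecule's vibrations keep even at absolute zero. In electronic energy 6.4 kcal/mol, with zero-point energy 7.1 kcal/mol: this reaction's correction comes to +0.7 kcal/mol. In the 108 reactions counted for this class the median correction is +0.8 kcal/mol, four in five from +0.5 kcal/mol to +1.1 kcal/mol. For a further reaction of the class: its electronic barrier plus 0.8 kcal/mol, margin 0.3 kcal/mol: enough in at least four of five counted reactions. For this reaction the sum is 7.2 kcal/mol, the computed barrier 7.1 kcal/mol: a gap of 0.1 kcal/mol, inside the margin.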